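Start with the bonds in `C[Si](C)(C)C[C:9](=[CH2:5])[N-:7][N+:4]#[C:6]C>>C[Si](C)(C)C[C:9]1=[N:7][N:4]=[C:6](C)[CH2:5]1`. One bond forms, C6-C5, and none breaks. C6-N4 drops from a triple to a double bond, C9-C5 drops to a single bond, and N7-C9 rises to a double bond. On the left-hand side, N7 carries the negative formal charge, N4 carries the positive one, and C5 is the methylene end of the vinyl group. On the right-hand side, both formal charges are gone. The drawn product has a ring of five atoms. The trimethylsilylmethyl group stays on C9, and the methyl group stays on C6.

The step drawn here, read from left to right, is a 1,5-electrocyclisation of an N-vinyl nitrile imine.

How high is the climb to the saddle point? Is that height one number or several? And from where do you count it?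

Before any height, you need the convention: barriers are counted from the reactant at its lowest located minimum; unless something else is named they are given in electronic energy, in the gas phase, at ωB97M-V/def2-TZVP//B3LYP-D3(BJ)/def2-SVP. Begin with the bare electronic energy, where the calculation gives a 13.6 kcal/mol barrier in electronic energy above the reactant at its lowest located minimum at ωB97M-V/def2-TZVP//B3LYP-D3(BJ)/def2-SVP in the gas phase.

Now take the other kinds of energy in turn. Zero-point energy is the vibrational energy a molecule keeps even in its lowest vibrational state. With that term included, the saddle point has a 13.0 kcal/mol barrier in electronic energy with zero-point energy above the reactant at its lowest located minimum at ωB97M-V/def2-TZVP//B3LYP-D3(BJ)/def2-SVP in the gas phase. Going from electronic energy to electronic energy with zero-point energy at B3LYP-D3(BJ)/def2-SVP in the gas phase moves the barrier, counted from the reactant at its lowest located minimum, by 0.6 kcal/mol, which counts as about the same.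

What about enthalpy? Here you have a 12.3 kcal/mol barrier in enthalpy above the reactant at its lowest located minimum at ωB97M-V/def2-TZVP//B3LYP-D3(BJ)/def2-SVP in the gas phase. Going from electronic energy to enthalpy at B3LYP-D3(BJ)/def2-SVP in the gas phase lowers the barrier, counted from the reactant at its lowest located minimum, by 1.3 kcal/mol.

And free energy? The same saddle point now carries a 14.4 kcal/mol barrier in free energy (harmonic, 1 atm) above the reactant at its lowest located minimum at ωB97M-V/def2-TZVP//B3LYP-D3(BJ)/def2-SVP in the gas phase. Going from electronic energy to free energy (harmonic, 1 atm) at B3LYP-D3(BJ)/def2-SVP in the gas phase moves the barrier, counted from the reactant at its lowest located minimum, by 0.8 kcal/mol, which counts as about the same.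

What happens when you treat the low modes differently? You arrive at a 14.0 kcal/mol barrier in free energy (low modes after Grimme, 1 atm) above the reactant at its lowest located minimum at ωB97M-V/def2-TZVP//B3LYP-D3(BJ)/def2-SVP in the gas phase. Going from electronic energy to free energy (low modes after Grimme, 1 atm) at B3LYP-D3(BJ)/def2-SVP in the gas phase moves the barrier, counted from the reactant at its lowest located minimum, by 0.4 kcal/mol, which counts as about the same.

Then change the standard state. The harmonic treatment gives a 14.4 kcal/mol barrier in free energy (harmonic, 1 M) above the reactant at its lowest located minimum at ωB97M-V/def2-TZVP//B3LYP-D3(BJ)/def2-SVP in the gas phase. The Grimme treatment gives a 14.0 kcal/mol barrier in free energy (low modes after Grimme, 1 M) above the reactant at its lowest located minimum at ωB97M-V/def2-TZVP//B3LYP-D3(BJ)/def2-SVP in the gas phase.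

Now for the starting point of the count. Every height so far uses the zero named in the convention. The minimum at the reactant end of the path is a starting point of its own, and from there you have a 13.5 kcal/mol barrier in electronic energy above the minimum at the reactant end of the path at ωB97M-V/def2-TZVP//B3LYP-D3(BJ)/def2-SVP in the gas phase.

Where does the step lead? The step has a -41.0 kcal/mol reaction energy in electronic energy between the minima at the two ends of the path at B3LYP-D3(BJ)/def2-SVP in the gas phase. The path shows a -51.8 kcal/mol reaction energy in electronic energy between the minima at the two ends of the path at ωB97M-V/def2-TZVP//B3LYP-D3(BJ)/def2-SVP in the gas phase.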